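Study note on one step. The forecaster could see the structures, the bonds that change, the level, the medium and what was asked. It could see no number of the calculation. The step as drawn: `[H]/N=c1\c(S(=O)(=O)c2ccc(F)cc2)c([S@:9]([CH2:4][CH:1]=[CH2:2])=[O:8])nc2ccccn12>>[O:8]([CH2:2][CH:1]=[CH2:4])[S:9]c1c(S(c2ccc(cc2)F)(=O)=O)/c(n2ccccc2n1)=N\[H]`.

As drawn, the step is a [2,3]-sigmatropic shift of an allyl sulfoxide.

Reading the drawing first. The ring system is two fused six-membered rings, with an imine group on one ring carbon and a para-fluorophenyl sulfonyl group on the next. In the reactant S9 carries O8, the fused ring and the allyl chain through C4, and C1 and C2 form the alkene. In the product O8 is bonded to C2, S9 is no longer bonded to C4, and the alkene lies between C1 and C4. So C2-O8 forms and C4-S9 breaks; C1-C4 becomes a double bond, while C2-C1 and S9-O8 each drop to a single bond.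

Now the forecast. The forecaster reasoned that the allyl fragment would offer no special effect at C2 or C4. The forecaster judged the fused ring electron-poor and expected it to be the main influence. The forecaster thought this ring should stabilise the developing product and should slightly weaken the carbon-sulfur bond. The neighbouring sulfonyl group might also favour loss of the allyl group from sulfur. The forecaster expected these effects to lower the barrier. The forecaster pictured both partial bonds as long at the saddle point. The forecaster reasoned that C4-S9 should stretch strongly on account of sulfur's size and an advanced cleavage. The forecaster expected C2-O8 to be far from its final length at the transition state.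

Now the calculation.

A neural network potential named OrbMol v2 gave the geometries and energies.

Barriers count from the reactant-side minimum, as gas-phase electronic energy.

This step has a 20.7 kcal/mol barrier. The blind forecast of 18.0 kcal/mol for the barrier proved 2.7 kcal/mol too low. The path was followed from one starting conformer.

Over the whole step the computation gives a -5.8 kcal/mol reaction energy, from start to end of the path.

On to the geometry. The bond orders are Wiberg's, computed with GFN2-xTB. The three bonds that only shift in order stand at S9-O8 with a bond order of 1.63 in the transition structure, C1-C4 with a bond order of 1.48 and C2-C1 with a bond order of 1.46.

C4-S9 is the bond that breaks, and the calculation finds a C4-S9 length of 1.84 Å in the path's first minimum. Next come C4-S9 with a bond order of 0.37 at the saddle and a C4-S9 distance of 2.37 Å in the transition structure. The guess of 2.40 Å for C4-S9 turned out 0.03 Å too long.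

The bond that forms is C2-O8, with C2-O8 at 1.44 Å at the path's product end. The computed saddle point has C2-O8 with a bond order of 0.33 at the saddle and a C2-O8 distance of 2.01 Å in the transition state. The forecast of 2.12 Å for C2-O8 ended up 0.11 Å too long. The potential stands in for ωB97M-V in def2-TZVPD. The energy of the saddle point was lowered by three tenths of a kcal/mol, a correction fitted to DFT on like steps. The sign of the gas-phase reaction energy is no guide to solution, where an allylic sulfoxide is as a rule favoured over its sulfenate, though less so with an electron-poor ring on sulfur.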